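The diene `[CH2:2]=[CH:9]/[CH:3]=[CH:8]/Br` has a methylene end at C2 and carries bromine on C8, the other end of its four-carbon chain. The diene `[CH2:2]=[CH:9]/[CH:3]=[CH:8]/C` has the same chain with a methyl group on C8. Both meet `[CH2:5]=[CH:6]C(=O)OCC#N`, in which C5 is a methylene end and C6 bears the ester group, with a cyano group at the other end of the ester's alcohol part.

Which bonds change? C2-C5 and C8-C6 are the new bonds. C5-C6, C2-C9 and C3-C8 each drop to a single bond, and C9-C3 rises to a double bond. A six-membered ring closes, with the group on C8 next to the ester-bearing C6. Both members take the exo path, with the ester carbonyl group s-cis to the C5-C6 double bond, and the reacting atoms form a ring of six atoms. The one change, bromine against methyl, sits directly on an atom that gains a bond.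

What should that change do to the barrier? The forecaster reasoned that electrons would flow from the diene toward the ester-bearing alkene. It reasoned that a methyl group on C8 would raise the diene's occupied frontier level by donation. The forecaster expected bromine to be a weaker donor with its lone pairs working against an inductive pull. It also thought that bromine on C8 would repel the carbonyl oxygen of the ester group on C6. The forecaster concluded that the methyl member should have the lower barrier, and it guessed a size for the gap.

Energies are given in electronic energy at ωB97M-V/def2-TZVP//B3LYP-D3(BJ)/def2-SVP in the gas phase, unless something else is named, and a barrier is counted from the separated molecules. The blind forecast that the methyl member would have the lower barrier holds: the barrier in electronic energy above the separated molecules at ωB97M-V/def2-TZVP//B3LYP-D3(BJ)/def2-SVP in the gas phase for the methyl member, 14.1 kcal/mol, is lower than that for the bromo member, 15.6 kcal/mol. Concerning the size of the gap, the blind forecast of 2.0 kcal/mol for the gap by which the methyl member would lie below the other, both barriers taken in electronic energy above the separated molecules at ωB97M-V/def2-TZVP//B3LYP-D3(BJ)/def2-SVP in the gas phase, came out 0.5 kcal/mol too large, which counts as a hit.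

Set side by side, the barrier in electronic energy above the separated molecules at ωB97M-V/def2-TZVP//B3LYP-D3(BJ)/def2-SVP in the gas phase of the bromo member lies 1.5 kcal/mol above that of the methyl member.

What do the two transition states look like? Bond orders are Wiberg bond orders in the IAO basis and charges are IAO charges, at B3LYP-D3(BJ)/def2-SVP. The transition state is early in both members.

How far has each new bond come? The group was changed on C8, and C8-C6 is the new bond at that atom. Its partner is C2-C5. At the transition state of the bromo member, C2-C5 is further along than C8-C6, and C2-C5 is further along than C8-C6 at the transition state of the methyl member.

Do the shares of bond change and the charges on the reacting atoms differ? The two members are about the same in the share of its change in bond order that C2-C5 has made, the share of its change in bond order that C8-C6 has made, the charge on C2, the charge on C5 and the charge on C6, all at the transition state. At C8, the atom with the changed group, the charge on C8 at the transition state of the bromo member, -0.18 e, is more negative than that at the transition state of the methyl member, -0.06 e.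

Where does each step end? The ring closes to `N#CCOC(=O)[C@H]1CCC=C[C@@H]1Br` in the bromo member and to `C[C@H]1C=CCC[C@@H]1C(=O)OCC#N` in the methyl member. The reaction energy in electronic energy between the separate, relaxed molecules of the two sides at ωB97M-V/def2-TZVP//B3LYP-D3(BJ)/def2-SVP in the gas phase for the methyl member, -46.1 kcal/mol, is higher than that for the bromo member, -48.9 kcal/mol.

And how much of the difference in barriers hangs on the level? The barrier in electronic energy above the separated molecules at B3LYP-D3(BJ)/def2-SVP in the gas phase for the bromo member, 7.8 kcal/mol, is higher than that for the methyl member, 6.1 kcal/mol.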